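Let us put the two rings on the board, `O[c:4]1[cH:7][nH:6][n:2][n:3]1` for the hydroxy member and `N[c:4]1[cH:7][nH:6][n:2][n:3]1` for the amino member. Each is a five-membered ring of two carbons and three nitrogens, running C4, N3, N2, N6, C7 and back to C4. N6 carries a hydrogen, C7 carries a hydrogen, and C4 carries the group that we vary. The step we care about, in the hydroxy case, is `O[c:4]1[n:3][n:2][nH:6][cH:7]1>>[N-:3]=[N+:2]=[NH:6].O[C:4]#[CH:7]`. Two bonds break, C4-N3 and C7-N6, and the ring opens into two fragments: the chain of N3, N2 and N6 on one side, and C4 and C7 on the other, joined by a triple bond. The change therefore sits directly on a reacting atom: C4 loses its bond to N3 and keeps the group.

From these structures one would expect the group on C4 to make itself felt at the transition state. The forecaster reasoned that C4 would take on partial positive character as C4-N3 stretched. It argued that the amino group would be the stronger donor into that carbon. The hydroxy group would donate less and withdraw more. The forecaster expected the amino member to have the lower barrier. It reasoned that the group would act on only one of the two breaking bonds, so it expected a moderate effect.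

Unless something else is named, an energy here is an electronic energy at ωB97M-V/def2-TZVP on geometries from B3LYP-D3(BJ)/def2-SVP in the gas phase, and a barrier is counted from the minimum at the reactant end of the path. The blind forecast that the amino member would have the lower barrier holds: the barrier in electronic energy above the minimum at the reactant end of the path at ωB97M-V/def2-TZVP//B3LYP-D3(BJ)/def2-SVP in the gas phase for the hydroxy member, 99.7 kcal/mol, is higher than that for the amino member, 93.3 kcal/mol. As for the size of the gap, the blind forecast of 3.0 kcal/mol for the gap by which the amino member would lie below the other, both barriers taken in electronic energy above the minimum at the reactant end of the path at ωB97M-V/def2-TZVP//B3LYP-D3(BJ)/def2-SVP in the gas phase, came out 3.4 kcal/mol too small. With hydroxy on C4 in place of amino, the barrier in electronic energy above the minimum at the reactant end of the path at ωB97M-V/def2-TZVP//B3LYP-D3(BJ)/def2-SVP in the gas phase of the hydroxy member lies 6.4 kcal/mol above that of the amino member.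

Now we go to the two transition states. Bond orders are Wiberg bond orders in the IAO basis and charges are IAO charges, at B3LYP-D3(BJ)/def2-SVP. The group stands on C4, and the bond to ask about next is C4-N3. C4-N3 at the transition state of the amino member, 2.16 Å, is longer than that bond at the transition state of the hydroxy member, 2.08 Å. We move one atom along the ring to C7 and its bond to N6. C7-N6 at the transition state of the hydroxy member, 2.29 Å, is longer than that bond at the transition state of the amino member, 2.22 Å.

Within each member we now set the two breaking bonds side by side. At the transition state of the amino member, C7-N6 and C4-N3 are about equally far along, and C7-N6 and C4-N3 are about equally far along at the transition state of the hydroxy member. The transition state is late in both members.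

We return to the atom that bears the group. The charge on C4 at the transition state of the hydroxy member, 0.16 e, is more positive than that at the transition state of the amino member, 0.05 e. For C7 and N6, the two ends of the other breaking bond, the two members are about the same in the charge on C7 and the charge on N6, all at the transition state.

Now the product end of the step. The reaction energy in electronic energy between the minima at the two ends of the path at ωB97M-V/def2-TZVP//B3LYP-D3(BJ)/def2-SVP in the gas phase for the hydroxy member, 74.8 kcal/mol, is higher than that for the amino member, 67.9 kcal/mol.

Does the C4-N3 distance at the transition state go along with the barrier in this pair?

In this pair the lower barrier in electronic energy above the minimum at the reactant end of the path at ωB97M-V/def2-TZVP//B3LYP-D3(BJ)/def2-SVP in the gas phase goes with the longer C4-N3 distance at the transition state.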